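`CC(C)(C)[C:8]1=[C:6](C)[CH2:5][C:3](=[O:1])[CH2:4]1>>CC(C)(C)[C:8]([C:6](C)=[CH2:5])=[CH2:4].[C-:3]#[O+:1]`

`C[C:6]1=[C:8](c2ncco2)[CH2:4][C:3](=[O:1])[CH2:5]1>>C[C:6]([C:8](c1ncco1)=[CH2:4])=[CH2:5].[C-:3]#[O+:1]`

The two reactions drawn here belong to one class: read from left to right, each is a cheletropic loss of carbon monoxide from a cyclic ketone to a diene.

The single change between the two structures is the group on C8: the tert-butyl member carries a tert-butyl group there, a quaternary carbon bearing three methyl groups, and the oxazol-2-yl member carries an oxazole ring joined through the carbon that lies between its nitrogen and its oxygen. Each reactant is a ketone with a five-membered ring that holds one carbon-carbon double bond. In both members the ring contains the carbonyl carbon C3, bearing O1, the methylene carbons C4 and C5, and the alkene carbons C8 and C6; C8 is bonded to C4, C6 to C5, and C6 bears a methyl group. Two bonds break, C4-C3 and C5-C3, and none forms. C4-C8 and C6-C5 each rise to a double bond, C8-C6 drops to a single bond, and C3-O1 passes from the double bond of the ketone to the triple bond of carbon monoxide. C8 itself loses no neighbour, so the changed group stands next to C4, an atom that loses its bond to C3. The products are carbon monoxide and a diene with methylene ends C4 and C5, the methyl group on C6 and the changed group on C8.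

No lower barrier is named where the two lie within 1.0 kcal/mol; either member's barrier starts from the reactant at its lowest located minimum; one set of geometries, from B3LYP-D3(BJ)/def2-SVP, serves both levels; the barriers are told in electronic energy, in the gas phase.

At B3LYP-D3(BJ)/def2-SVP the calculation gives 58.2 kcal/mol for the tert-butyl member and 56.8 kcal/mol for the oxazol-2-yl member; the gap is 1.4 kcal/mol, and the lower barrier is the oxazol-2-yl member's.

For the tert-butyl member the barrier at B3LYP-D3(BJ)/def2-TZVP is 54.8 kcal/mol, for the oxazol-2-yl member it is 53.2 kcal/mol: the two lie 1.6 kcal/mol apart, and the oxazol-2-yl member has the lower barrier.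

With the change of level the tert-butyl member's barrier moves by -3.4 kcal/mol and the oxazol-2-yl member's by -3.6 kcal/mol: the gap (the oxazol-2-yl member's barrier less the tert-butyl member's) goes from -1.4 kcal/mol to -1.6 kcal/mol and so moves by 0.2 kcal/mol.

Across 320 counted pairs of 264 reactions in this class, by size, the median move is 3.4 kcal/mol for a barrier and 0.2 kcal/mol for a gap, and eight gaps of ten move by 0.5 kcal/mol or less; of the 131 pairs whose gap is called at B3LYP-D3(BJ)/def2-SVP, the order is kept at B3LYP-D3(BJ)/def2-TZVP by 107, turned round by none and too close to call for 24; this pair is one of those counted.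

Where a further pair of the class comes in, the gap at B3LYP-D3(BJ)/def2-TZVP is estimated as the gap at B3LYP-D3(BJ)/def2-SVP, plus or minus 0.5 kcal/mol in eight cases of ten; against a gap's 0.2 kcal/mol, a barrier's own median move is 3.4 kcal/mol: twice as much or more; none of these numbers says how accurate either level is.

Here the gap moves by 0.2 kcal/mol and so lies within the 0.5 kcal/mol that eight of ten keep; the order of the two holds, with the oxazol-2-yl member the lower at B3LYP-D3(BJ)/def2-SVP as at B3LYP-D3(BJ)/def2-TZVP.

How often such an estimate holds was counted on some computed cases of the class; for further cases it may hold less often.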